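Student: How do I reason through this step from the drawing alone, and where does it end up?

Tutor: Start with the drawing and read what sits around the reacting atoms: `COC(C[C@@:7]1([F:1])[N:4]=[N:6]1)OC>>COC(C[C:7][F:1])OC.[N:4]#[N:6]`. On the left, C7 carries F1 and a side chain: one methylene group, then a carbon bearing two methoxy groups. C7 is also bonded to N4 and N6, and those two nitrogens are joined by a double bond. The reactant holds a three-membered ring. On the right, C7 keeps F1 and the chain, and the two nitrogens stand apart as a separate molecule.

As drawn, from left to right, this step is a loss of dinitrogen from a diazirine to a carbene.

Now list the changes. Two bonds have to break, C7-N4 and C7-N6, and N4-N6 rises to a triple bond. That leaves several open questions. How long are the two breaking bonds at the saddle point? How far has each one come? Where does the saddle point lie between the ring and the products? Does the path pass through an intermediate? And how high is the climb?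

Take the lengths to begin with. At the reactant end, the ring has a C7-N4 distance of 1.43 Å at the reactant end of the path and a C7-N6 distance of 1.43 Å. The optimised saddle point has 1.73 Å for C7-N4 and 2.03 Å for C7-N6 at the transition state.

To follow the progress of each bond, we need one definition: by bond order is meant the Wiberg bond order in the IAO basis, by charge the IAO charge, at B3LYP-D3(BJ)/def2-SVP. The bond order of C7-N6 at the transition state, 0.54, is smaller than that of C7-N4, 0.66. C7-N4 has covered 32% of the way to its product bond order at the transition state, and C7-N6 has covered 45% of the way to its product bond order. The nitrogen pair at the saddle point has a bond order of 2.36 for N4-N6.

Where does that place the saddle point? The two breaking bonds have made 38% of their change in bond order on average, and this is an early transition state. The calculation also gives a synchronicity of 0.83 at the transition state.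

Is there an intermediate to look for? The path has a single stage.

Does the charge on C7, the carbon that carries F1, change on the way up? The calculation starts from C7 with a charge of 0.44 e at the reactant end of the path and reaches C7 with a charge of 0.23 e at the transition state.

Only now do we come to the energies. Read every energy as electronic energy at PBE0-D3(BJ)/def2-TZVP on geometries from B3LYP-D3(BJ)/def2-SVP in the gas phase unless the sentence names something else, and every barrier as measured from the reactant at its lowest located minimum. The ring has to cross a barrier of 39.2 kcal/mol above the reactant at its lowest located minimum, in electronic energy at PBE0-D3(BJ)/def2-TZVP//B3LYP-D3(BJ)/def2-SVP in the gas phase.

What does a polar continuum do to that climb? The barrier, counted from the reactant at its lowest located minimum, rises by 1.3 kcal/mol on the way from the gas phase into the SMD (solvation model based on density) continuum model of acetonitrile, at B3LYP-D3(BJ)/def2-SVP, in electronic energy.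

And where does the step finish, once the carbene and the dinitrogen are apart? It closes with an 18.0 kcal/mol reaction energy between the separate, relaxed molecules of the two sides, in electronic energy at PBE0-D3(BJ)/def2-TZVP//B3LYP-D3(BJ)/def2-SVP in the gas phase. On the same geometries the more reliable ωB97M-V/def2-TZVP gives this step a reaction energy of +8.4 kcal/mol.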